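In the diene `CC/[CH:8]=[CH:7]/[CH:2]=[CH2:6]` an ethyl group sits on C8, while C6 is an unsubstituted methylene end. In its partner `O=C[C:5](Br)=[CH2:1]` the carbon C5 bears both a bromine atom and an aldehyde group, and C1 is again a plain methylene end. Two bonds form, C6-C1 and C8-C5, and the product `CC[C@H]1C=CCC[C@]1(Br)C=O` contains a six-membered carbon ring in which the carbon with the ethyl group stands next to the carbon with bromine and the aldehyde group. At the transition state the reacting atoms form a ring of six atoms, and the path considered is the exo one, with the aldehyde carbonyl group s-cis to the C5-C1 double bond.

From the structures alone, the forecaster reasoned that the aldehyde group and the polarizable bromine would keep the activation moderate. It reasoned further that joining two substituted carbons, with a quaternary centre emerging at one of them, should add something to the barrier of a plain acrolein addition. For the reaction energy the forecaster argued that turning two pi bonds into two sigma bonds should release much energy, and it thought that the quaternary carbon would trim the release slightly.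

Before any energy is quoted its convention must be fixed: what follows is electronic energy at ωB97M-V/def2-TZVP on geometries from B3LYP-D3(BJ)/def2-SVP in the gas phase wherever nothing else is named, with each barrier counted from the separated molecules. For this saddle point the calculation finds a barrier in electronic energy above the separated molecules at ωB97M-V/def2-TZVP//B3LYP-D3(BJ)/def2-SVP in the gas phase that comes to 15.2 kcal/mol. On the height of the barrier, the blind forecast of 17.0 kcal/mol for the barrier in electronic energy above the separated molecules at ωB97M-V/def2-TZVP//B3LYP-D3(BJ)/def2-SVP in the gas phase lies 1.8 kcal/mol over the calculated value and counts as a hit. The other side of the profile is a reaction energy of -46.8 kcal/mol in electronic energy between the separate, relaxed molecules of the two sides at ωB97M-V/def2-TZVP//B3LYP-D3(BJ)/def2-SVP in the gas phase. The blind forecast of -36.0 kcal/mol for the reaction energy in electronic energy between the separate, relaxed molecules of the two sides at ωB97M-V/def2-TZVP//B3LYP-D3(BJ)/def2-SVP in the gas phase lies 10.8 kcal/mol over the calculated value.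

The same saddle point can be quoted with another number once the starting point of the count is moved. The two partners form a complex on their way to the saddle point, and counting from it leads to a barrier in electronic energy above the complex of the two partners at ωB97M-V/def2-TZVP//B3LYP-D3(BJ)/def2-SVP in the gas phase that comes to 17.3 kcal/mol. At the level of the geometry itself, counted from the complex of the two partners the barrier in electronic energy at B3LYP-D3(BJ)/def2-SVP in the gas phase is 4.1 kcal/mol higher than counted from the separated molecules. One caution: in a basis of this size each partner borrows the other's basis functions once the two are close, which lowers the complex and the transition state by a few kcal/mol against the separated molecules (basis-set superposition).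

The second thing that can be varied is the level of theory on fixed geometries: with the saddle point and the minima on both sides kept as optimised at B3LYP-D3(BJ)/def2-SVP, the barrier in electronic energy above the separated molecules in the gas phase comes to 7.1 kcal/mol at B3LYP-D3(BJ)/def2-SVP, 17.4 kcal/mol at B3LYP/6-31G(d), 6.4 kcal/mol at B3LYP-D3(BJ)/6-31G(d), 8.5 kcal/mol at PBE0-D3(BJ)/def2-TZVP and 15.2 kcal/mol at ωB97M-V/def2-TZVP. Each of these can be set against the geometry's own level. For the variant with the other double-zeta basis, set against B3LYP-D3(BJ)/def2-SVP, B3LYP-D3(BJ)/6-31G(d)//B3LYP-D3(BJ)/def2-SVP moves the barrier, counted from the separated molecules, by 0.8 kcal/mol, which counts as about the same, both in electronic energy in the gas phase. Next, set against B3LYP-D3(BJ)/def2-SVP, B3LYP/6-31G(d)//B3LYP-D3(BJ)/def2-SVP raises the barrier, counted from the separated molecules, by 10.3 kcal/mol, both in electronic energy in the gas phase. Finally, set against B3LYP-D3(BJ)/def2-SVP, PBE0-D3(BJ)/def2-TZVP//B3LYP-D3(BJ)/def2-SVP raises the barrier, counted from the separated molecules, by 1.4 kcal/mol, both in electronic energy in the gas phase.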